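A: How high is the barrier of this step, and how far does the number differ from level to level?

B: Start with what the drawing shows: `C/[CH:5]=[CH:2]\c1cccc([N+](=O)[O-])c1.C[C:4](=[O:3])[O:8][OH:6]>>C[C@@H:5]1[C@H:2](c2cccc([N+](=O)[O-])c2)[O:6]1.C[C:4]([OH:3])=[O:8]`. On the alkene, C5 carries a methyl group and C2 carries a benzene ring with a nitro group at the meta position. In the other molecule, O6 is the end oxygen and holds H6. Its neighbour O8 is bonded to C4, which also carries O3 and a methyl group.

Now compare the two sides. O6 ends up bonded to both C5 and C2, so C5-O6 and C2-O6 form and a three-membered ring closes, while C5-C2 drops to a single bond. O6-O8 breaks and O6-H6 breaks. H6 moves to O3: H6-O3 forms, C4-O3 drops to a single bond, and O8-C4 rises to a double bond.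

The step drawn here, read from left to right, is an epoxidation of an alkene by a peracid (the Prilezhaev reaction).

The saddle point and the minima on both sides were optimised at B3LYP-D3(BJ)/def2-SVP; every other level below is a single point on those geometries.

Two questions stay open. How much energy does the saddle point cost over the separated molecules? And how much energy does the whole step release?

Energies are given in electronic energy at B3LYP-D3(BJ)/def2-SVP in the gas phase and a barrier is counted from the separated molecules, unless something else is named.

The geometry's own level gives an 11.9 kcal/mol barrier at B3LYP-D3(BJ)/def2-SVP in the gas phase, in electronic energy, above the separated molecules. For the whole step, the calculation has a reaction energy of -49.3 kcal/mol at B3LYP-D3(BJ)/def2-SVP in the gas phase, in electronic energy, between the separate, relaxed molecules of the two sides.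

Now the single points, one name at a time. What comes out with the dispersion term left out? That single point has a 16.0 kcal/mol barrier at B3LYP/def2-SVP//B3LYP-D3(BJ)/def2-SVP in the gas phase, in electronic energy, above the separated molecules. For the whole step it has a reaction energy of -49.5 kcal/mol at B3LYP/def2-SVP//B3LYP-D3(BJ)/def2-SVP in the gas phase, in electronic energy, between the separate, relaxed molecules of the two sides. As for the dispersion term itself, at B3LYP-D3(BJ)/def2-SVP, in electronic energy, the D3(BJ) dispersion term lowers the barrier, counted from the separated molecules, by 4.1 kcal/mol.

What about another name on the same basis set? The next single point brings a 15.6 kcal/mol barrier at PBE0-D3(BJ)/def2-SVP//B3LYP-D3(BJ)/def2-SVP in the gas phase, in electronic energy, above the separated molecules. Beside it stands a reaction energy of -54.7 kcal/mol at PBE0-D3(BJ)/def2-SVP//B3LYP-D3(BJ)/def2-SVP in the gas phase, in electronic energy, between the separate, relaxed molecules of the two sides. From B3LYP-D3(BJ)/def2-SVP to PBE0-D3(BJ)/def2-SVP//B3LYP-D3(BJ)/def2-SVP the barrier, counted from the separated molecules, rises by 3.7 kcal/mol; both barriers are in electronic energy in the gas phase.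

And a third name, again on that basis set? Here the calculation has a 22.3 kcal/mol barrier at ωB97X-D/def2-SVP//B3LYP-D3(BJ)/def2-SVP in the gas phase, in electronic energy, above the separated molecules. For the whole step there is a reaction energy of -55.7 kcal/mol at ωB97X-D/def2-SVP//B3LYP-D3(BJ)/def2-SVP in the gas phase, in electronic energy, between the separate, relaxed molecules of the two sides. From B3LYP-D3(BJ)/def2-SVP to ωB97X-D/def2-SVP//B3LYP-D3(BJ)/def2-SVP the barrier, counted from the separated molecules, rises by 10.4 kcal/mol; both barriers are in electronic energy in the gas phase.

What happens when that name stays and the basis set changes? The final single point brings a 23.7 kcal/mol barrier at ωB97X-D/def2-TZVP//B3LYP-D3(BJ)/def2-SVP in the gas phase, in electronic energy, above the separated molecules. Its partner for the whole step is a reaction energy of -52.5 kcal/mol at ωB97X-D/def2-TZVP//B3LYP-D3(BJ)/def2-SVP in the gas phase, in electronic energy, between the separate, relaxed molecules of the two sides. From B3LYP-D3(BJ)/def2-SVP to ωB97X-D/def2-TZVP//B3LYP-D3(BJ)/def2-SVP the barrier, counted from the separated molecules, rises by 11.8 kcal/mol; both barriers are in electronic energy in the gas phase.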